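Which bonds have to be made and broken in `[CH2:7]=[N+:8]=[N-:3].CN(C)C(=O)[CH:1]=[C:9](C)C>>CN(C)C(=O)[C@H:1]1[N:3]=[N:8][CH2:7][C:9]1(C)C`? C7-C9 forms between the methylene carbon and the carbon with two methyl groups. N3-C1 forms between the end nitrogen and the carbon that carries the dimethylamide group. C9-C1 drops to a single bond. C7-N8 drops to a single bond. N8 carries a formal plus and N3 a formal minus, and the drawn product carries neither charge. C9 ends with four carbon neighbours.

As drawn, from left to right, this step is a 1,3-dipolar cycloaddition of a diazo compound to an alkene.

The drawing tells which atoms end up bonded, and it gives no height for the path between the two sides. What has to be known next is the structure of the saddle point, and the level at which it was found. The saddle point and the minima on both sides were optimised at B3LYP-D3(BJ)/def2-SVP in gas phase. At the saddle point the reacting atoms form a ring of five atoms. The shape there is s-cis: the oxygen of the non-reacting carbonyl group on C1 lies on the same side of its bond to C1 as the double bond C9-C1. Every other level named below is a single point on those geometries.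

A sceptic stops here, since a barrier is always a barrier at some level. What difference does the level make to this barrier, and in which direction at each of the three other levels? What difference does it make to the reaction energy?

What follows is electronic energy at B3LYP-D3(BJ)/def2-SVP in the gas phase, with each barrier counted from the separated molecules, wherever nothing else is named.

Take the differences ahead of the values, starting with the level that keeps the basis set of the geometry's own level: going from B3LYP-D3(BJ)/def2-SVP to PBE0-D3(BJ)/def2-SVP//B3LYP-D3(BJ)/def2-SVP, in electronic energy in the gas phase, moves the barrier, counted from the separated molecules, by 0.7 kcal/mol: the two values count as about the same. Two levels remain, and they share one basis set. For the first of them, going from B3LYP-D3(BJ)/def2-SVP to M06-2X/def2-TZVP//B3LYP-D3(BJ)/def2-SVP, in electronic energy in the gas phase, raises the barrier, counted from the separated molecules, by 4.5 kcal/mol. For the second, going from B3LYP-D3(BJ)/def2-SVP to ωB97M-V/def2-TZVP//B3LYP-D3(BJ)/def2-SVP, in electronic energy in the gas phase, raises the barrier, counted from the separated molecules, by 3.4 kcal/mol.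

Those are differences, and a careful reader also wants the values themselves. The reference is a barrier of 11.0 kcal/mol above the separated molecules, in electronic energy at B3LYP-D3(BJ)/def2-SVP in the gas phase. The first single point gives a barrier of 10.3 kcal/mol above the separated molecules, in electronic energy at PBE0-D3(BJ)/def2-SVP//B3LYP-D3(BJ)/def2-SVP in the gas phase. Next comes a barrier of 15.5 kcal/mol above the separated molecules, in electronic energy at M06-2X/def2-TZVP//B3LYP-D3(BJ)/def2-SVP in the gas phase. The last of the three is a barrier of 14.4 kcal/mol above the separated molecules, in electronic energy at ωB97M-V/def2-TZVP//B3LYP-D3(BJ)/def2-SVP in the gas phase.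

What of the two ends of the step, with the ring of `CN(C)C(=O)[C@H:1]1[N:3]=[N:8][CH2:7][C:9]1(C)C` closed through C7-C9 and N3-C1? The computed value to start from is a -29.1 kcal/mol reaction energy between the separate, relaxed molecules of the two sides, in electronic energy at B3LYP-D3(BJ)/def2-SVP in the gas phase. In the same order of levels comes a -37.1 kcal/mol reaction energy between the separate, relaxed molecules of the two sides, in electronic energy at PBE0-D3(BJ)/def2-SVP//B3LYP-D3(BJ)/def2-SVP in the gas phase. Then there is a -30.4 kcal/mol reaction energy between the separate, relaxed molecules of the two sides, in electronic energy at M06-2X/def2-TZVP//B3LYP-D3(BJ)/def2-SVP in the gas phase. The last value is a -34.3 kcal/mol reaction energy between the separate, relaxed molecules of the two sides, in electronic energy at ωB97M-V/def2-TZVP//B3LYP-D3(BJ)/def2-SVP in the gas phase.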